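Student: Here is the step, `o1c2ccc(cc2c([CH:8]=[O:5])c1C)OC.C1CC[CH:6]=[C:9](C1)[N:7]1CCC[C@H]1[C:3]([OH:1])=O>>C1C/[C:9]([C@H:6]([C@H:8](c2c3cc(ccc3oc2C)OC)[OH:5])CC1)=[N+:7]1/CCC[C@H]1[C:3](=O)[O-:1]`. How high is the barrier, and where does the proton stand at the transition state?

Tutor: Let us begin where the forecaster began, with nothing but the drawings. The forecaster thought at first sight that the enamine carbon C6 would attack the aldehyde carbon C8 and that the acid on the proline ring would hand its proton H1 to O5 in one concerted act. The forecaster judged the aldehyde a weak electrophile. It reasoned that donation from the benzofuran ring would stabilise the carbonyl and that attack would sacrifice this conjugation. The forecaster reasoned that a weak contact from the acid to O5 would hold the reactants together and lower the reference energy. It argued that charge separation would be costly in the gas phase, so the proton should move along with formation of the carbon-carbon bond. It expected internal ion pairing between the carboxylate and the iminium to help considerably. The forecaster concluded that the barrier would be somewhat higher than for a simple aliphatic or electron-poor aldehyde.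

For the proton, the forecaster reasoned that O5 would become strongly basic only as the new bond developed. It expected the proton to be advanced at the saddle point but not fully handed over. It expected the bond from H1 to O1 to be noticeably stretched and the forming bond from O5 to H1 to be short. The forecaster pictured the proton as somewhat closer to O1 than to O5.

Now to the calculation.

The drawing shows an addition of a proline enamine to an aldehyde.

Look at the drawing itself. N7 of the proline ring is bonded to C9, and C9 is double-bonded to C6 in a six-membered ring. The acid group, with O1 and H1, sits on the ring carbon next to N7. Between the two sides of the arrow, C8-C6 forms, O5-H1 forms and H1-O1 breaks. As drawn, C9-C6 becomes single, N7-C9 becomes double and C8-O5 falls to a single bond.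

Both energies and geometries come from the neural network potential OrbMol v2. Barriers count from the complex of both partners, as gas-phase electronic energy.

How high, then? For this step the computation shows a 14.0 kcal/mol barrier; the blind guess of 14.0 kcal/mol for the barrier turned out right to the printed digit. The product side comes with a 1.4 kcal/mol reaction energy, between the minima at either end. Just one starting arrangement and conformer of the partners was followed.

Bond orders are Wiberg values, taken from GFN2-xTB. Now take the bonds at the saddle point, one group at a time. The carbon framework shows C8-C6 with a bond order of 0.46 in the transition structure, beside C9-C6 with a bond order of 1.31. The nitrogen side has N7-C9 with a bond order of 1.39, and the aldehyde oxygen has C8-O5 with a bond order of 1.36. The acid group has O1-C3 with a bond order of 1.26. The proton sits between H1-O1 with a bond order of 0.60 and O5-H1 with a bond order of 0.23.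

The lengths come next. For the carbon-carbon contact, the computed saddle point has C8-C6 at 1.95 Å in the transition structure, and the product has a C8-C6 distance of 1.58 Å at the product end of the path.

The acid side of the proton is our next stop. The reactant shows H1-O1 measuring 0.99 Å at the reactant end of the path. The saddle point shows H1-O1 of length 1.07 Å at the transition state. The guess of 1.14 Å for H1-O1 lay 0.07 Å too long.

Last comes the oxygen that receives the proton. The product shows an O5-H1 separation of 1.00 Å at the end of the path. The saddle point has O5-H1 of length 1.39 Å at the saddle; the forecast of 1.32 Å for O5-H1 turned out 0.07 Å too short. The potential approximates ωB97M-V/def2-TZVPD. To match DFT on steps of this kind, the energy of the saddle point was lowered by three tenths of a kcal/mol. Zero-point energy is missing from the electronic energies, while a hydrogen moves in this step.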